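How high is the barrier in each of these three molecules, and how do the barriers rank? In each the step is the passage of two linked aromatic rings through a common plane. Turning to the drawings, each is read in the same order: first the bond that turns, then the groups on either side of it, and finally the atoms that meet as the rings pass each other. A neural network potential named OrbMol v2 yielded both energies and geometries.

The first drawing is compound P, `c1(O)c(c[c:6]([c:5]([cH:7]1)-[c:2]1[c:3](F)cc(N2C(O[C@H](C2)CO)=O)c[cH:8]1)[F:4])CN`. Two benzene rings are joined through C5-C2; one ring carries an aminomethyl group and a hydroxyl group, and the other carries an oxazolidinone ring, attached through its nitrogen and bearing a hydroxymethyl group. Around C5-C2 of compound P, C6 bears a fluorine, C7 bears a hydrogen, C3 bears a fluorine and C8 bears a hydrogen. At the saddle point C6 of compound P faces C8 and C7 faces C3. The twist about C5-C2 of compound P moves from about 50° through 0° at the transition state to about 50°. At the saddle point, where C6 of compound P meets C8, F4···H8 is down to 1.99 Å.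

The second drawing is compound Q, `[c:14]1(-[n:15]2[cH:12]c(C(O)(C)C)n[c:11]2C(C)([CH3:16])c2c(Cl)cccc2Cl)[cH:10]cc(c[c:13]1F)-c1cc(S(=O)(C)=O)c(CO)c(F)c1`. Here an imidazole ring is joined to a benzene ring through N15-C14, and that benzene ring leads on to a further benzene ring carrying fluorine, hydroxymethyl and methylsulfonyl groups. The carbon attached to C11 holds a dichlorophenyl group. Next to the axis of compound Q, C12 bears a hydrogen, C11 bears a branched alkyl carbon, C10 bears a hydrogen and C13 bears a fluorine. In the flat form of compound Q C11 lines up with C10, and C12 with C13. At the transition state the twist of one ring against the other of compound Q comes to 4°; it is about 75° at the start and about 85° at the end. Where C11 of compound Q passes C10, H16···H10 closes to 2.04 Å at the transition state.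

The third drawing is compound R, `C(c1nc2CCNCc2s1)(Nc1[c:24]([c:19](-[c:20]2[c:23](F)ccc[c:17]2[F:22])[cH:18]cc1)[C:21]#N)=O`. Two benzene rings are joined through C19-C20, and an amide on the ring holding C19 leads to a thiazole ring fused to a saturated ring containing nitrogen. Next to the axis of compound R, C23 bears a fluorine, C17 bears a fluorine, C24 bears a cyano group and C18 bears a hydrogen. At the transition state C24 of compound R faces C17 and C18 faces C23. The angle between the two ring planes of compound R is about 65° at the start, 0° in the transition state and about 65° at the end. Where C24 of compound R passes C17, the nearest approach is C21···F22 at 2.33 Å.

The energies come next. Gas-phase electronic energy is meant, measured from the starting form. The computation returns a 4.9 kcal/mol barrier for compound P. Each barrier comes from one starting conformer only. The same treatment gives a 14.6 kcal/mol barrier for compound Q and a barrier of 19.6 kcal/mol for compound R. The end of compound P lies at 0.1 kcal/mol against the start, which counts as level. The potential approximates ωB97M-V/def2-TZVPD. The step of compound Q ends 1.1 kcal/mol above its start. Each molecule has a single located saddle point here, and more may exist. The end minus the start of compound R comes to 0.1 kcal/mol, and the two count as level. The barriers rise in the order compound P, compound Q, compound R. The exam answer states that order together with one caution. These are different molecules, so a gap in barrier need not come from the axis alone.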